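`CCCC1([S@H+:6][SiH2-:8])CC1`

Si8-H6 has to form and S6-H6 has to break, and the drawn reaction puts both on one hydrogen, H6: `CCCC1([S@H+:6][SiH2-:8])CC1>>CCCC1([S:6][SiH3:8])CC1`. As drawn, from left to right, this step is a shift of a hydrogen from sulfur to silicon in the Lewis adduct of a silylene with a single thiol molecule, the second half of the insertion into the S-H bond, computed in the gas phase.

Read the left side atom by atom. The carbon skeleton is a three-membered ring that bears a propyl chain on one of its carbons. That same ring carbon holds S6, and S6 carries H6, Si8 and a formal positive charge. Si8 carries two other hydrogens and a formal negative charge. On the right side both formal charges are gone: S6 is a neutral sulfur between the ring carbon and Si8, and Si8 carries three hydrogens, the former H6 among them. The sulfur-silicon link is drawn single on both sides, and the ring and the chain are drawn alike on both sides. The drawn change concerns H6 and its two partners.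

Two atoms carry the account from here: S6, the atom that H6 leaves, and Si8, the atom that takes it up. The setting, unless another is named: electronic energy, B3LYP-D3(BJ)/def2-SVP, the gas phase, with a barrier measured from the minimum at the reactant end of the path. Charges are IAO charges and bond orders are Wiberg bond orders in the IAO basis. Where on the way from S6 to Si8 does the transition state lie? The transition state comes at 61% of the stretch of the path in which the bonds change. For H6 between its two partners, at 61% of the stretch of the path in which the bonds change, the electronic energy at B3LYP-D3(BJ)/def2-SVP in the gas phase is 12.8 kcal/mol above the minimum at the reactant end of the path, with Si8-H6 at 1.65 Å (bond order 0.54), S6-H6 at 1.63 Å (0.43).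

H6 has to pass this point on its way to Si8. How high is the barrier? The calculation gives a 12.8 kcal/mol barrier at B3LYP-D3(BJ)/def2-SVP in the gas phase, in electronic energy, above the minimum at the reactant end of the path. Beside it stands a 17.4 kcal/mol barrier at ωB97M-V/def2-TZVP//B3LYP-D3(BJ)/def2-SVP in the gas phase, in electronic energy, above the minimum at the reactant end of the path.

Both Si8-H6 and S6-H6 enter the next count, which takes their bond orders. Is this transition state early, central or late? Early or late is judged here by the bond orders: on average the two forming and breaking bonds have come 58% of their way at the transition state (early under 40%, late over 60%), which makes it central; the place on the way, in per cent of the stretch, is a second measure. Along the path the bonds change in one stage.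

Back at H6 and its two partners, at 92% of the stretch of the path in which the bonds change, the electronic energy at B3LYP-D3(BJ)/def2-SVP in the gas phase is 7.8 kcal/mol above the minimum at the reactant end of the path, with Si8-H6 at 1.51 Å (bond order 0.84), S6-H6 at 1.98 Å (0.13). At 92% of that stretch the path is not yet at its end: the energy there lies 53.9 kcal/mol above the minimum at the product end of the path. Across the step as drawn, the calculation gives a -46.1 kcal/mol reaction energy at B3LYP-D3(BJ)/def2-SVP in the gas phase, in electronic energy, between the minima at the two ends of the path.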